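Read as drawn, the acyl ketene `C[C:4](=[O:6])[CH:8]=[C:5]=[O:3]` carries a methyl group on the ketone carbon C4, and one hydrogen on C8, the carbon that links C4 to the ketene carbon C5. The alkyne `[CH:2]#[C:9]CC` has an ethyl group on C9 and a hydrogen on its terminal carbon C2. In the product `CC[c:9]1[cH:2][o:6][c:4](C)[cH:8][c:5]1=[O:3]` the ketone oxygen O6 is joined to C2 and the ketene carbon C5 to C9. So O6-C2 forms and C5-C9 forms, and a six-membered ring closes. In the drawn structures C4-C8 rises to a double bond, C2-C9 drops from a triple to a double bond, and O6-C4 and C5-C8 drop to single bonds, while O3 stays doubly bonded to C5.

One saddle point lies between these structures. How high is it, and how does the figure depend on the kind of energy quoted and on the level at which the fixed geometries are evaluated?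

On conventions, the level is ωB97M-V/def2-TZVP//B3LYP-D3(BJ)/def2-SVP in the gas phase and the energies are given in electronic energy, unless something else is named; a barrier is counted from the separated molecules. On that footing the calculation finds a 24.0 kcal/mol barrier in electronic energy above the separated molecules at ωB97M-V/def2-TZVP//B3LYP-D3(BJ)/def2-SVP in the gas phase.

The kinds of energy come next, one at a time. With the vibrational ground state included, the same saddle point presents a 25.3 kcal/mol barrier in electronic energy with zero-point energy above the separated molecules at ωB97M-V/def2-TZVP//B3LYP-D3(BJ)/def2-SVP in the gas phase. The enthalpy of activation is the difference in enthalpy between the saddle point and the reactants, that is, the electronic energy with zero-point and thermal terms added on both sides. For this step it appears as a 24.8 kcal/mol barrier in enthalpy above the separated molecules at ωB97M-V/def2-TZVP//B3LYP-D3(BJ)/def2-SVP in the gas phase, and going from electronic energy to enthalpy at B3LYP-D3(BJ)/def2-SVP in the gas phase moves the barrier, counted from the separated molecules, by 0.8 kcal/mol, which counts as about the same. The free energy is the following stage: the computed value is a 37.3 kcal/mol barrier in free energy (harmonic, 1 atm) above the separated molecules at ωB97M-V/def2-TZVP//B3LYP-D3(BJ)/def2-SVP in the gas phase. As for that stage taken by itself, going from electronic energy to free energy (harmonic, 1 atm) at B3LYP-D3(BJ)/def2-SVP in the gas phase raises the barrier, counted from the separated molecules, by 13.3 kcal/mol. With the low modes treated otherwise, the result is a 38.2 kcal/mol barrier in free energy (low modes after Grimme, 1 atm) above the separated molecules at ωB97M-V/def2-TZVP//B3LYP-D3(BJ)/def2-SVP in the gas phase.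

What do other levels give on the same geometries? Side by side, the barrier in electronic energy above the separated molecules in the gas phase, always with the saddle point and the minima on both sides as optimised at B3LYP-D3(BJ)/def2-SVP, comes to 15.5 kcal/mol at B3LYP-D3(BJ)/def2-SVP, 14.1 kcal/mol at B3LYP-D3(BJ)/6-31G(d), 21.2 kcal/mol at ωB97X-D/def2-SVP and 24.0 kcal/mol at ωB97M-V/def2-TZVP. Of the individual shifts, set against B3LYP-D3(BJ)/def2-SVP, B3LYP-D3(BJ)/6-31G(d)//B3LYP-D3(BJ)/def2-SVP lowers the barrier, counted from the separated molecules, by 1.5 kcal/mol, both in electronic energy in the gas phase. For the other functional, set against B3LYP-D3(BJ)/def2-SVP, ωB97X-D/def2-SVP//B3LYP-D3(BJ)/def2-SVP raises the barrier, counted from the separated molecules, by 5.7 kcal/mol, both in electronic energy in the gas phase.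

The standard state remains. Referred to the other one, the saddle point stands as a 36.3 kcal/mol barrier in free energy (low modes after Grimme, 1 M) above the separated molecules at ωB97M-V/def2-TZVP//B3LYP-D3(BJ)/def2-SVP in the gas phase, and with the harmonic treatment as a 35.4 kcal/mol barrier in free energy (harmonic, 1 M) above the separated molecules at ωB97M-V/def2-TZVP//B3LYP-D3(BJ)/def2-SVP in the gas phase.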